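I start from the bonds in `[N-:9]=[N+:5]=[O:8].Fc1cc(F)cc([C:4]#[CH:1])c1>>Fc1cc(F)cc(-[c:4]2[n:9][n:5][o:8][cH:1]2)c1`. Two bonds have to be made: O8-C1 and N9-C4. None has to break outright. O8-N5, N5-N9 and C1-C4 each stay in the drawn product, joining the same atoms as in the reactants. I commit to that map.

Now the partners, one at a time. In `[N-:9]=[N+:5]=[O:8]` the chain runs N9, N5, O8, with N5 in the middle. N5 bears the positive formal charge and N9 the negative one. In `Fc1cc(F)cc([C:4]#[CH:1])c1` C1 is the terminal carbon and carries the hydrogen, C4 carries the aryl ring with its two fluorines, and C1-C4 is drawn as a triple bond. So O8 goes to the hydrogen-bearing carbon and N9 to the aryl-bearing carbon. The ring drawn in `Fc1cc(F)cc(-[c:4]2[cH:1][o:8][n:5][n:9]2)c1` has five atoms: C4, N9, N5, O8, C1. In the product O8 is bonded to N5 and C1, and N9 to N5 and C4. The aryl ring stays on C4, and C1 keeps its hydrogen.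

As drawn, from left to right, this step is a 1,3-dipolar cycloaddition of nitrous oxide to an alkyne.

Before any number I fix my terms. The level is B3LYP-D3(BJ)/def2-SVP in the gas phase, the energies are given in electronic energy and a barrier is counted from the complex of the two partners, unless something else is named. Bond orders are Wiberg bond orders in the IAO basis. The path runs in one stage.

I follow the path from the reactant end. I watch O8 and C1, then N9 and C4. The point at 27% of the stretch of the path in which the bonds change has an electronic energy at B3LYP-D3(BJ)/def2-SVP in the gas phase of 27.8 kcal/mol above the complex of the two partners, with 2.16 Å for O8-C1 (bond order 0.23), 2.15 Å for N9-C4 (0.27).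

How high is the top of the climb? The computed climb comes out as a 28.5 kcal/mol barrier at B3LYP-D3(BJ)/def2-SVP in the gas phase, in electronic energy, above the complex of the two partners. Beside it stands a 32.5 kcal/mol barrier at ωB97M-V/def2-TZVP//B3LYP-D3(BJ)/def2-SVP in the gas phase, in electronic energy, above the complex of the two partners.

Where does the transition state lie? The transition state comes at 33% of the stretch of the path in which the bonds change.

And how far have the two forming bonds come there? The two forming bonds have made 27% of their change in bond order at the transition state, on average: by that measure (under 40% early, over 60% late) it is early; where it lies on the way, in per cent of the stretch, is another measure.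

I stay with O8-C1 and N9-C4 on the other side of the saddle point. The point at 48% of the stretch of the path in which the bonds change has an electronic energy at B3LYP-D3(BJ)/def2-SVP in the gas phase of 24.7 kcal/mol above the complex of the two partners, with 1.95 Å for O8-C1 (bond order 0.50), 1.92 Å for N9-C4 (0.57).

From the point at 48% of that stretch the energy has 65.5 kcal/mol yet to fall to the minimum at the product end of the path. The calculation gives a reaction energy of -40.8 kcal/mol at B3LYP-D3(BJ)/def2-SVP in the gas phase, in electronic energy, between the minima at the two ends of the path.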